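`C=C[N:7]=[N+:6]=[N-:3].Fc1ccccc1[C:1]#[CH:9]>>C=C[n:7]1[n:6][n:3][c:1](-c2ccccc2F)[cH:9]1`

`C[N:7]=[N+:6]=[N-:3].Fc1ccccc1[C:1]#[CH:9]>>C[n:7]1[n:6][n:3][c:1](-c2ccccc2F)[cH:9]1`

Read from left to right, both reactions drawn here are of one class: each is a 1,3-dipolar cycloaddition of an azide to an alkyne.

The vinyl member and the methyl member share one alkyne and one azide chain. The alkyne is terminal: C9 carries a hydrogen and C1 carries a benzene ring, which has a fluorine on the ring carbon adjacent to the one bonded to C1. The azide chain runs N7, N6, N3, with a formal positive charge on N6 and a formal negative charge on N3. In both members two bonds form, N7-C9 and N3-C1. As drawn, neither reaction breaks a bond outright; the triple bond C9-C1 and the nitrogen chain become part of a ring. The one group that differs stands on N7, an atom that gains a bond: a vinyl group, joined through one of its two doubly bonded carbons, in the vinyl member, and a methyl group in the methyl member. Each product is a five-membered triazole, whose atoms run N7, N6, N3, C1, C9 around the ring. In it C1 bears the fluorinated benzene ring, C9 keeps its hydrogen, and N7 bears the vinyl group or the methyl group of its member.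

The two barriers have one kind of zero: the separated molecules; a gap is called only where it is larger than 1.0 kcal/mol; the numbers compared are electronic energies in the gas phase; one set of geometries, from B3LYP-D3(BJ)/def2-SVP, serves both levels. At M06-2X/def2-TZVP, the vinyl member has a barrier of 24.2 kcal/mol and the methyl member one of 22.5 kcal/mol, a gap of 1.7 kcal/mol with the methyl member as the lower. The vinyl member comes to a barrier of 21.5 kcal/mol at ωB97M-V/def2-TZVP, the methyl member to one of 20.1 kcal/mol: the methyl member has the lower one, by 1.4 kcal/mol. Going from M06-2X/def2-TZVP to ωB97M-V/def2-TZVP, the barrier of the vinyl member moves by -2.7 kcal/mol, that of the methyl member by -2.4 kcal/mol; the gap, the methyl member's barrier less the vinyl member's, goes from -1.7 kcal/mol to -1.4 kcal/mol: a move of 0.3 kcal/mol. With 420 pairs of 327 reactions of this class counted, the sizes of the moves have these medians: 2.6 kcal/mol for a barrier, 0.1 kcal/mol for a gap; for eight of ten gaps the move is 0.3 kcal/mol or less; where the gap is called at M06-2X/def2-TZVP, in 229 pairs, the order holds at ωB97M-V/def2-TZVP in 217, turns in none and is too close to call in 12; the count holds this pair too. As for a further pair of this class, the estimate of the gap at ωB97M-V/def2-TZVP is the gap at M06-2X/def2-TZVP, to within 0.3 kcal/mol in eight cases of ten; a single barrier is another matter: its median move, 2.6 kcal/mol, is at least twice the gap's, 0.1 kcal/mol; how true either level is lies outside these numbers. Worked on this pair: a move of 0.3 kcal/mol, within the 0.3 kcal/mol that eight of ten keep; and the order stands: the lower barrier is the methyl member's at M06-2X/def2-TZVP and at ωB97M-V/def2-TZVP.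

How often such an estimate holds was counted on some computed cases of the class; for further cases it may hold less often.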